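Bonds to make and break, read straight off `O=C[CH:3]=[CH2:1].C[C:5](=[O:2])[O:10][OH:9]>>O=C[C@@H:3]1[CH2:1][O:9]1.C[C:5]([OH:2])=[O:10]`: C1-O9, C3-O9 and H9-O2 form; O9-H9 and O9-O10 break.

The step drawn here, read from left to right, is an epoxidation of an alkene by a peracid (the Prilezhaev reaction).

Who is who, for later me. The alkene is `[CH2:1]=[CH:3]C=O`, and its double bond is C1-C3. C1 is the terminal methylene end, carrying two hydrogens and nothing else. C3 is the inner alkene carbon: it carries one hydrogen and the formyl group, whose carbon is bonded straight to C3. Of the two alkene carbons, C3 alone bears a substituent.

The peracid is `C[C:5](=[O:2])[O:10][OH:9]`. Walk along its chain: the methyl group, then C5, which bears the carbonyl oxygen O2, then O10, O9 and finally H9. O9 is the outer oxygen of the peroxide link, bonded to O10 and H9 and to nothing else.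

Now the account of the step. O9 moves over to the alkene: it gives up O10 and H9 and takes on C1 and C3. H9 goes from O9 to O2, an oxygen of the same peracid molecule. On the alkene side, C1-C3 drops to a single bond. On the peracid side, O10-C5 rises to a double bond and C5-O2 drops to a single bond, which swaps the roles of the two oxygens on C5. The tally is three bonds formed, two broken and three changing order, all in the same step. In the transition state, the formyl group's carbonyl lies s-trans to the reacting double bond C1-C3.

The products read accordingly. `O=C[C@@H:3]1[CH2:1][O:9]1` is the epoxide: C1, C3 and O9 make a three-membered ring, C1 is now a ring methylene, and C3 is drawn as a stereocentre that still carries the formyl group. None of the formyl group's own bonds is among those that change. `C[C:5](=[O:10])[OH:2]` is acetic acid, with O2 now carrying the former H9 and O10 now the carbonyl oxygen, and C5 keeps its methyl group throughout.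

Counted from the complex of the two partners, the energies are electronic, at B3LYP-D3(BJ)/def2-SVP in the gas phase; how far a bond has come is measured by the share made of its change in Wiberg bond order from end to end of the path.

This step's barrier is 21.6 kcal/mol and its reaction energy -52.9 kcal/mol.

At the saddle point C1-O9 measures 1.84 Å (bond order 0.45), C3-O9 measures 2.23 Å (bond order 0.25), H9-O2 measures 1.58 Å (bond order 0.17), O9-H9 measures 1.02 Å (bond order 0.69) and O9-O10 measures 1.81 Å (bond order 0.53).

The 120 steps of its class, computed alike, have a median of 28% for how far the several forming and breaking bonds have come at the saddle point, and eight of ten lie between 23% and 32%; here it is 30% on the mean: this step lies inside that span.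

Cut in two at their median reaction energy, -52.6 kcal/mol, these steps part so: the more downhill half has its saddle points at a median of 27%, the other half at 29%: in this class the bonds have come less far at the saddle points of the more downhill steps; this step is of the more downhill half.

Three classes computed alike, in the order of their median reaction energies, each with that median and with the median of how far the bonds have come at its saddle points: this step's own class, 120 steps: -52.6 kcal/mol, 28%; 162 steps of the kind a [3,3]-sigmatropic rearrangement of an allylic cyanate or thiocyanate to an isocyanate or isothiocyanate: -29.8 kcal/mol, 38%; 49 steps of the kind a loss of carbon monoxide from a pyrrole-2,3-dione to an imidoylketene: +39.7 kcal/mol, 75%.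

A next step of this step's class has 5 points to allow for around the class's median: eight of ten or more of its steps keep within that; less far the more downhill that next step is. At the more reliable ωB97M-V/def2-TZVP the median reaction energy for the loss of carbon monoxide from a pyrrole-2,3-dione to an imidoylketene would be about +31 kcal/mol in place of +39.7 kcal/mol.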